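Which bonds change in the step `C[B:8](C)[CH2:3]/[CH:6]=[CH:9]/CC#N>>C[B:8](C)[C@H:9](CC#N)[CH:6]=[CH2:3]`, what stands on each side, and what margin belongs on a further step of its class?

B8-C9 has to be made and B8-C3 has to be broken. As drawn, from left to right, this step is a 1,3-borotropic shift of an allylboron compound.

The reactant is an open chain. Its boron atom, B8, carries two methyl groups and the methylene carbon C3. C3 is bonded to C6, and C6 is joined by a double bond to C9, which bears one hydrogen and a cyanomethyl group. In the product, B8 is bonded to C9. This carbon carries four different groups: the boron atom, a hydrogen, the cyanomethyl group and a vinyl group made up of C6 and C3. It is a stereocentre, drawn with one configuration. C3-C6 rises to a double bond, with C3 as a terminal methylene end, and C6-C9 drops to a single bond.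

A reaction energy is the difference between the reactant and the product, each at its lowest located minimum; the comparison is of electronic energies in the gas phase; one set of geometries, optimised at B3LYP-D3(BJ)/def2-SVP, serves both levels. This step's reaction energy reads 3.4 kcal/mol at B3LYP/def2-SVP and 1.1 kcal/mol at B3LYP-D3(BJ)/def2-SVP; the shift is -2.3 kcal/mol. Over 211 counted steps of this class, the median shift is -1.9 kcal/mol, with eight of ten between -2.9 kcal/mol and -0.8 kcal/mol; this step, one of those counted, lies inside that span. On a further step of the class, the class's rule gives that step's reaction energy at B3LYP-D3(BJ)/def2-SVP as the one at B3LYP/def2-SVP less 1.9 kcal/mol, usually to within 1.1 kcal/mol, as far as that span reaches from the median; such a margin covers the move from one level to the other and says nothing of the error left at the second. Applied to this step, the rule turns 3.4 kcal/mol into 1.5 kcal/mol (less 1.9 kcal/mol); at B3LYP-D3(BJ)/def2-SVP the calculation gives 1.1 kcal/mol; the difference, 0.4 kcal/mol, is inside the margin.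

How often such an estimate holds was counted on some computed cases of the class; for further cases it may hold less often.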